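The methyl member is `Cl[C:4]1=[CH:3]C[CH:8]=[CH:1]1.C[CH:7]=[O:6]>>C[C@@H:7]1[C@@H:8]2C[C@@H:3]([C:4](Cl)=[CH:1]2)[O:6]1` and the trifluoromethyl member is `Cl[C:4]1=[CH:3]C[CH:8]=[CH:1]1.FC(F)(F)[CH:7]=[O:6]>>FC(F)(F)[C@H:7]1[C@H:8]2C[C@H:3]([C:4](Cl)=[CH:1]2)[O:6]1`. As drawn, from left to right, either reaction is a hetero-Diels-Alder reaction of a diene with a heterodienophile.

Same in both: the diene is chlorocyclopentadiene, `Cl[C:4]1=[CH:3]C[CH:8]=[CH:1]1`, a five-membered carbon ring with the double bonds C4-C3 and C8-C1, a methylene carbon between C3 and C8, and the chlorine on C4. The heterodienophile in each member is an aldehyde, with the carbon-oxygen double bond C7-O6. Two bonds form, the same two in both members: C8-C7 and C3-O6. Nothing is drawn as breaking outright. C4-C3 drops to a single bond, C8-C1 drops to a single bond, C7-O6 drops to a single bond, and C1-C4 rises to a double bond.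

The one change sits on C7. The methyl member has a methyl group there (the aldehyde is acetaldehyde), and the trifluoromethyl member has a trifluoromethyl group (the aldehyde is trifluoroacetaldehyde). The varied group stands directly on a reacting atom: C7 is one end of the new bond C8-C7 and the carbon of C7-O6. Each product is a bridged bicycle, a six-membered ring running C3, C4, C1, C8, C7, O6, with the methylene carbon spanning C3 and C8. The chlorine stays on C4.

A barrier means, for both members, the height above the separated molecules; every barrier below is computed at B3LYP-D3(BJ)/def2-SVP in the gas phase; the geometries come from B3LYP-D3(BJ)/def2-SVP for both kinds of energy, the harmonic frequencies from the same level; gaps of 1.0 kcal/mol or less are left uncalled; the zero-point-corrected energy is the electronic energy plus the zero-point energy of the harmonic vibrations. The members are compared by their exo transition states, and the endo ones are left out. The methyl member comes to a barrier of 20.5 kcal/mol in electronic energy, the trifluoromethyl member to one of 9.5 kcal/mol, a gap of 11.0 kcal/mol with the trifluoromethyl member as the lower. In the zero-point-corrected energy, the methyl member has a barrier of 23.1 kcal/mol and the trifluoromethyl member one of 11.6 kcal/mol: the two lie 11.5 kcal/mol apart, and the trifluoromethyl member has the lower barrier. The barriers move by +2.6 kcal/mol for the methyl member and by +2.1 kcal/mol for the trifluoromethyl member between electronic energy and the zero-point-corrected energy; with its sign, as the trifluoromethyl member's barrier less the methyl member's, the gap reads -11.0 kcal/mol and then -11.5 kcal/mol: a move of 0.5 kcal/mol. For the 509 pairs counted in this class, which 516 reactions make up, 2.1 kcal/mol is the median size of a barrier's move and 0.2 kcal/mol that of a gap's; eight of ten gaps move by 0.4 kcal/mol or less; among the 357 pairs with a called gap in electronic energy the order is the same in the zero-point-corrected energy for 344, the other way round for none and too close to call for 13; the count takes in this pair too. For a further pair of this class, the estimate of the gap in the zero-point-corrected energy is the gap in electronic energy, to within 0.4 kcal/mol in eight cases of ten; the barriers themselves move at least twice as far: 2.1 kcal/mol in the median against 0.2 kcal/mol; how true the harmonic treatment is lies outside these numbers. For this pair the gap's move is 0.5 kcal/mol: beyond the 0.4 kcal/mol that covers eight cases of ten; the pair's order holds: the trifluoromethyl member has the lower barrier in electronic energy and in the zero-point-corrected energy.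

How often such an estimate holds was counted on some computed cases of the class; for further cases it may hold less often.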